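`C[Si](C)(C)[C:9]1=[C:3](Cl)[CH2:6][S:1](=O)(=O)[CH2:7]1>>C[Si](C)(C)[C:9]([C:3](Cl)=[CH2:6])=[CH2:7].O=[S:1]=O`

`CC(C)(C)[C:9]1=[C:3](Cl)[CH2:6][S:1](=O)(=O)[CH2:7]1>>CC(C)(C)[C:9]([C:3](Cl)=[CH2:6])=[CH2:7].O=[S:1]=O`

Taken from left to right as drawn, the one reaction is a cheletropic loss of sulfur dioxide from a 3-sulfolene to a diene and so is the other.

One group separates the two reactions: C9 bears a trimethylsilyl group in the trimethylsilyl member and a tert-butyl group in the tert-butyl member, attached through silicon in one case and through a quaternary carbon in the other. On the left-hand side of each reaction stands one molecule, a five-membered ring of S1, C6, C3, C9 and C7. In this ring S1 carries two oxygens, C6 and C7 are methylene carbons, and C3 carries chlorine and is double-bonded to C9. On the right-hand side stand two molecules: sulfur dioxide, made up of S1 and its two oxygens, and an open-chain diene with the carbon chain C6, C3, C9, C7. The bond changes are the same in both members. C6-S1 and C7-S1 break, so the ring is gone. C6-C3 rises to a double bond, C9-C7 rises to a double bond, and C3-C9 drops to a single bond. The changed group sits on C9 on each side, and C9 is an atom whose bonds change. C9 has no bond to S1, and it stands next to C7, which loses its bond to S1.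

Gas phase and electronic energy are common to the four reaction energies; which member has the lower, that is the more negative, reaction energy is said only for differences above 1.0 kcal/mol; the structures of reactants and products were optimised once, at B3LYP-D3(BJ)/def2-SVP, and both levels use them; one definition serves both members: right-hand side less left-hand side, taken between the separate, relaxed molecules of the two sides.

The trimethylsilyl member's reaction energy at B3LYP-D3(BJ)/def2-SVP amounts to 11.0 kcal/mol, the tert-butyl member's to 9.7 kcal/mol; the difference comes to 1.3 kcal/mol, and the lower value belongs to the tert-butyl member.

At ωB97M-V/def2-TZVP the trimethylsilyl member shows a reaction energy of 19.8 kcal/mol, the tert-butyl member one of 18.5 kcal/mol; the two differ by 1.3 kcal/mol, with the tert-butyl member the lower.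

Subtracting the trimethylsilyl member's reaction energy from the tert-butyl member's gives the energy of a formal exchange: the tert-butyl member's reaction forwards, the trimethylsilyl member's backwards.

Between B3LYP-D3(BJ)/def2-SVP and ωB97M-V/def2-TZVP the shifts in reaction energy are +8.8 kcal/mol for the trimethylsilyl member, +8.8 kcal/mol for the tert-butyl member: the difference stays at -1.3 kcal/mol, the same to the tenth.

From 293 reactions of this class 397 pairs were formed and counted: the median sizes are 9.1 kcal/mol for the shift of a reaction energy and 0.7 kcal/mol for the change of a difference; in eight pairs out of ten the change stays at 1.5 kcal/mol or less; a lower member can be named at B3LYP-D3(BJ)/def2-SVP in 300 pairs: at ωB97M-V/def2-TZVP the same member is lower in 269, the other in none, and the call is too close in 31; that count includes this pair.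

On a further pair from this class, take the difference at ωB97M-V/def2-TZVP to be its value at B3LYP-D3(BJ)/def2-SVP: within 1.5 kcal/mol of that value eight times out of ten; the lower member stays the lower in 269 of 300 pairs that can be ranked; single reaction energies are shifted at least twice as much, 9.1 kcal/mol against 0.7 kcal/mol in the median; the counts compare one setting with the other and give no verdict on either level.

The rule holds exactly here: the difference is the same to the tenth at both settings; the ranking is the same both times: the tert-butyl member lies lower at B3LYP-D3(BJ)/def2-SVP and at ωB97M-V/def2-TZVP.

How often such an estimate holds was counted on some computed cases of the class; for further cases it may hold less often.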